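`C[C:2]#[N+:9][S-:4].C[C:1](c1cccnc1)=[CH2:6]`

The question is how the group on C2 of a nitrile sulfide changes the barrier of its ring-forming addition to an alkene, and which other quantities change from member to member along with that barrier.

In all four members C2 is the end carbon of the dipole. It carries the varied group on one side and is triple-bonded to N9 on the other, and N9 in turn carries S4. As drawn, N9 bears a formal positive charge and S4 a formal negative charge. The alkene partner is the same throughout, `[CH2:6]=[C:1](C)c1cccnc1`. Its C1 bears a methyl group and a pyridine ring, and it is double-bonded to C6, a methylene end. The labelled reaction of the methyl member stands for all four: `C[C:2]#[N+:9][S-:4].C[C:1](c1cccnc1)=[CH2:6]>>C[C:2]1=[N:9][S:4][CH2:6][C@@:1]1(C)c1cccnc1`. Two bonds form in the same step, C2-C1 and S4-C6. C2-N9 drops to a double bond, and C1-C6 drops to a single bond. The drawn product of the methyl member is `C[C:2]1=[N:9][S:4][CH2:6][C@@:1]1(C)c1cccnc1`, with a five-membered ring of sulfur, nitrogen and three carbons beside the pyridine ring. C1 ends up with four carbon neighbours, and one of them is C2, which still carries the varied group.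

What differs is that group alone. The dipoles are `C[C:2]#[N+:9][S-:4]` with a methyl group, `FC(F)(F)[C:2]#[N+:9][S-:4]` with a trifluoromethyl group, `N#CC[C:2]#[N+:9][S-:4]` with a cyanomethyl group and `FC(F)[C:2]#[N+:9][S-:4]` with a difluoromethyl group. In each of them the atom bound to C2 is a saturated carbon. That carbon bears three fluorines in the trifluoromethyl member, two fluorines and a hydrogen in the difluoromethyl member, and three hydrogens in the methyl member. In the cyanomethyl member it is a methylene, and the cyano group stands on that same carbon. As drawn, the members fall into three sets: fluorine on the carbon next to C2 in the trifluoromethyl and difluoromethyl members, a cyano group one carbon removed in the cyanomethyl member, and neither in the methyl member. The varied group sits directly on one of the two carbons of the new C2-C1 bond, and N9 stands between C2 and S4.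

The forecaster judged the alkene to be neither strongly poor nor strongly rich in electrons. It reasoned that the dipole would then react through its lower unoccupied orbital. The forecaster reasoned that anything pulling electron density out of the dipole would lower that orbital and tighten the frontier gap. Such a pull should lower the barrier. Withdrawing groups on C2 should also make it cheaper to bend the linear dipole into the geometry it needs. The forecaster concluded that the barriers would follow the inductive pull of the group. The trifluoromethyl group should pull hardest and give the lowest barrier. The difluoromethyl group should come next, and the cyanomethyl group should come after it because a methylene would separate its one cyano group from C2. The forecaster thought that the methyl group would act as a mild donor and give the highest barrier.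

To compare the members, energies are needed. The level is ωB97M-V/def2-TZVP//B3LYP-D3(BJ)/def2-SVP in the gas phase and the energies are given in electronic energy, unless something else is named; a barrier is counted from the separated molecules. As for the sequence, the blind forecast that the barriers would rise in the order the trifluoromethyl member, the difluoromethyl member, the cyanomethyl member and the methyl member holds as far as the calculation tells them apart: in rising order of the barrier in electronic energy above the separated molecules at ωB97M-V/def2-TZVP//B3LYP-D3(BJ)/def2-SVP in the gas phase: the cyanomethyl member, 5.7 kcal/mol, and the trifluoromethyl member, 5.8 kcal/mol, and the difluoromethyl member, 5.9 kcal/mol, about the same; the methyl member, 8.6 kcal/mol. The series spans a range of 2.9 kcal/mol between the lowest and the highest value of the barrier in electronic energy above the separated molecules at ωB97M-V/def2-TZVP//B3LYP-D3(BJ)/def2-SVP in the gas phase in the series. A second energy for the same structures gives a range of 3.2 kcal/mol between the lowest and the highest value of the barrier in electronic energy above the separated molecules at B3LYP-D3(BJ)/def2-SVP in the gas phase in the series.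

Which other quantity changes along with the barrier? The reaction energy comes up for inspection next. In rising order of the reaction energy in electronic energy between the separate, relaxed molecules of the two sides at ωB97M-V/def2-TZVP//B3LYP-D3(BJ)/def2-SVP in the gas phase: the trifluoromethyl member, -59.2 kcal/mol; the difluoromethyl member, -57.5 kcal/mol; the cyanomethyl member, -55.6 kcal/mol; the methyl member, -47.7 kcal/mol.

The next questions concern the saddle point itself. By bond order is meant the Wiberg bond order in the IAO basis, by charge the IAO charge, at B3LYP-D3(BJ)/def2-SVP. The transition state is early in all four members. The optimised structures have C2-C1 at 2.28 Å and S4-C6 at 2.58 Å at the transition state of the methyl member and C2-C1 at 2.32 Å and S4-C6 at 2.68 Å at the transition state of the trifluoromethyl member. For the remaining two members the distances are C2-C1 at 2.29 Å and S4-C6 at 2.64 Å at the transition state of the cyanomethyl member and C2-C1 at 2.28 Å and S4-C6 at 2.66 Å at the transition state of the difluoromethyl member.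

How evenly do the two new bonds come along? At the transition state of the trifluoromethyl member, S4-C6 and C2-C1 are about equally far along. At the transition state of the cyanomethyl member, S4-C6 and C2-C1 are about equally far along, and S4-C6 and C2-C1 are about equally far along at the transition state of the difluoromethyl member.

The charges remain, one atom at a time, beginning at the sulfur end of the dipole. In rising order of the charge on S4 at the transition state: the methyl member, 0.04 e; the cyanomethyl member, 0.07 e, and the difluoromethyl member, 0.08 e, about the same; the trifluoromethyl member, 0.11 e. The carbon that bears the varied group shows a charge of 0.13 e on C2 at the transition state of the methyl member and a charge of 0.02 e on C2 at the transition state of the trifluoromethyl member. The other two dipoles have a charge of 0.11 e on C2 at the transition state of the cyanomethyl member and a charge of 0.06 e on C2 at the transition state of the difluoromethyl member.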